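A: In `[CH2:5]=[S+:6][O-:3].C[C:1]#[C:8]c1ncco1>>C[C:1]1=[C:8](c2ncco2)[O:3][S:6][CH2:5]1`, which bonds have to change, and how far does the barrier of this step differ from one set of surroundings to another?

B: Start with the bonds. C5-C1 and O3-C8 have to form, C5-S6 drops to a single bond, and C1-C8 goes from a triple bond to a double bond. Now read the left side atom by atom. One partner is a chain of three atoms. C5 is a methylene end, joined by a double bond to S6. S6 carries a formal plus charge and is joined by a single bond to O3, which carries a formal minus charge. The two ends of the chain are C5 and O3, and S6 stands between them. The other partner is an alkyne, and C1 and C8 are its two triple-bonded carbons. C1 bears a methyl group. C8 bears an oxazole ring, attached through the ring carbon that lies between the ring nitrogen and the ring oxygen.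

Next, see where each end of the chain goes. C5 joins C1, the carbon with the methyl group, and O3 joins C8, the carbon with the oxazole ring. Each end of the chain takes one alkyne carbon, so a ring closes. Count it in the product: C1, C8, O3, S6 and C5 make a five-membered ring. S6 now has two single bonds, one to O3 and one to C5, and it bears no formal charge. O3 bears none either. C5 has become a ring methylene group between S6 and C1. The oxazole ring is drawn the same on both sides and hangs from C8 as a substituent. At the transition state the reacting atoms form a ring of five atoms, and this one structure is the saddle point we now ask about.

No structure was relaxed in a solvent: each number there rests on single points at the gas-phase geometries and is set against the gas phase; energies are electronic, at B3LYP-D3(BJ)/def2-SVP, the barrier counted from the complex of the two partners; 0.5 kcal/mol or less counts as about the same.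

The calculation finds a barrier of 18.7 kcal/mol in the gas phase.

In the conductor-like model acetonitrile lowers the barrier by 0.1 kcal/mol and toluene leaves it unchanged to the tenth of a kcal/mol: both count as about the same as in the gas phase.

In SMD acetonitrile lowers the barrier by 1.2 kcal/mol and toluene lowers it by 0.9 kcal/mol.

Between the conductor-like model and SMD the barrier differs most for acetonitrile: by 1.1 kcal/mol, SMD's being the lower.

The charges are IAO charges.

The labelled atoms are C5, S6 and O3 of the three-atom chain and the alkyne carbons C1 and C8, and at them C5-C1 and O3-C8 form, C5-S6 drops to a single bond, and C1-C8 goes from a triple bond to a double bond.

At the transition state the labelled atoms bear 0.42 e less charge, signs aside, than at the reactant end of the path.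

Of every 100 steps computed alike whose labelled atoms bear over 0.10 e less charge, signs aside, at the transition state, acetonitrile in the conductor-like model lowers the barrier in 30, leaves it about the same in 35 and raises it in 35: this step is one of the 35 with about the same barrier; in SMD acetonitrile lowers this step's barrier. With the geometries unchanged, a better level, ωB97M-V/def2-TZVP, gives this step a gas-phase barrier of 27.7 kcal/mol.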